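`CC(=O)[C:9](C)=[N+:5]=[N-:3].CS(=O)(=O)[C:8]#[N:4]`

I have to make C9-C8 and N3-N4 in this reaction: `CC(=O)[C:9](C)=[N+:5]=[N-:3].CS(=O)(=O)[C:8]#[N:4]>>CC(=O)[C@@:9]1(C)[N:5]=[N:3][N:4]=[C:8]1S(C)(=O)=O`. No bond is drawn as breaking outright. Both new bonds are single bonds as drawn. I read the left side atom by atom. C9 carries a methyl group and a carbonyl group. C9 is double-bonded to N5, and N5 is double-bonded to N3. N5 bears a formal positive charge. N3 bears a formal negative charge and ends the chain. In the other molecule, C8 carries the methylsulfonyl group and is triple-bonded to N4.

Now the right side. C9 has four neighbours: the methyl carbon, the carbonyl carbon, N5 and C8. C9-N5 drops to a single bond. C8-N4 is a double bond there. N5 and N3 carry no formal charge there. The drawn product holds a ring of five atoms. The three atoms of the diazo unit and the two of the cyano group make up that ring. Each new bond joins an end of the diazo unit to an end of the cyano group. I keep two atom pairs in view from here: C9 with C8, N3 with N4.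

As drawn, from left to right, this step is a 1,3-dipolar cycloaddition of a diazo compound to a cyano group.

Before any number I fix my terms. Unless something else is named, an energy here is an electronic energy at B3LYP-D3(BJ)/def2-SVP in the gas phase and a barrier is counted from the complex of the two partners. The charges are IAO charges and the bond orders are of Wiberg's kind, in the IAO basis.

I look at C9-C8 and N3-N4 on the climb. Once 25% of the stretch of the path in which the bonds change lies behind, the electronic energy at B3LYP-D3(BJ)/def2-SVP in the gas phase has come to 8.2 kcal/mol above the complex of the two partners; C9-C8 measures 2.28 Å (bond order 0.20), N3-N4 measures 2.54 Å (0.09).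

Where does the transition state lie? The transition state comes at 43% of the stretch of the path in which the bonds change.

How high does it stand? The calculation gives a barrier of 11.5 kcal/mol in electronic energy above the complex of the two partners at B3LYP-D3(BJ)/def2-SVP in the gas phase. Recomputing the energy gives a barrier of 15.2 kcal/mol in electronic energy above the complex of the two partners at ωB97M-V/def2-TZVP//B3LYP-D3(BJ)/def2-SVP in the gas phase.

Is that transition state early or late? Early or late is judged here by the bond orders: on average the two forming bonds have come 34% of their way at the transition state (early under 40%, late over 60%), which makes it early; the place on the way, in per cent of the stretch, is a second measure.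

Which of the two new bonds has come further at that point? At the transition state, N3-N4 is less advanced than C9-C8.

I commit to the next question. Do C9-C8 and N3-N4 change together or one after the other? Along the path C9-C8 changes before N3-N4. I pin each bond down on the stretch. In numbers, C9-C8 reaches half of its change at 45% of the stretch of the path in which the bonds change, and N3-N4 reaches half of its change at 69% of that stretch. The path runs in one stage.

Now I read C9-C8 and N3-N4 once more, at a point past the transition state. Once 99% of the stretch of the path in which the bonds change lies behind, the electronic energy at B3LYP-D3(BJ)/def2-SVP in the gas phase has come to 4.7 kcal/mol below the complex of the two partners; C9-C8 measures 1.52 Å (bond order 0.95), N3-N4 measures 1.57 Å (0.90).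

The path goes on beyond the point at 99% of that stretch: the energy there is still 2.3 kcal/mol above the minimum at the product end of the path. The step carries a -7.0 kcal/mol reaction energy in electronic energy between the minima at the two ends of the path at B3LYP-D3(BJ)/def2-SVP in the gas phase.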